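As drawn, the reaction carries a para-nitrophenyl group and two methyl groups on its reacting atoms: `C[C:7]1(C)[C:9](=O)[CH:6]=[C:2]1c1ccc([N+](=O)[O-])cc1>>C[C:7](C)=[C:2](c1ccc([N+](=O)[O-])cc1)[CH:6]=[C:9]=O`. As drawn, from left to right, this step is an electrocyclic ring opening of a cyclobutenone to a vinylketene.

Which atoms form the ring of the reactant, `C[C:7]1(C)[C:9](=O)[CH:6]=[C:2]1c1ccc([N+](=O)[O-])cc1`? Four carbons do: C7 is bonded to C9 and to C2, and C6 is bonded to C9 and to C2. The double bond of this ring is C6-C2.

What does each ring atom carry? C7 bears the two methyl groups. C9 is a carbonyl carbon, doubly bonded to its oxygen. C6 bears one hydrogen. C2 bears the aryl group, a benzene ring with the nitro group para to C2.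

Which bond breaks? C9-C7 breaks, and the ring opens between the carbonyl carbon and the carbon with the two methyl groups.

How do the remaining ring bonds change? C6-C2 drops to a single bond. C9-C6 rises to a double bond. C2-C7 rises to a double bond.

What does the product, `C[C:7](C)=[C:2]([CH:6]=[C:9]=O)c1ccc([N+](=O)[O-])cc1`, look like at these atoms? The chain runs from C7 through C2 and C6 to C9 and ends in the oxygen, with the aryl group as a branch on C2. C9 stands between two double bonds, one to C6 and one to oxygen.

The barriers told here are electronic energies, all at B3LYP-D3(BJ)/def2-SVP; nothing was optimised in a solvent model: the gas-phase geometries are kept, and the energy in such a model is computed on them as they are; every barrier is taken from the reactant at its lowest located minimum. This step's barrier is 27.6 kcal/mol in the gas phase and 29.7 kcal/mol in a conductor-like polarizable continuum model of acetonitrile, and the shift is +2.1 kcal/mol. Looking at all 919 counted steps of this class, the shift of the barrier has +1.4 kcal/mol as its median and +0.4 kcal/mol to +2.1 kcal/mol as the span of eight in ten; this step, itself counted, lies at the upper edge of that span. If a further step of this class is in question, add 1.4 kcal/mol to the value in the gas phase, and the result estimates that step's barrier in the conductor-like model of acetonitrile, in most cases within 1.0 kcal/mol, the farthest that the span runs from its median; the margin tells how well the one medium's barrier can stand in for the other's, nothing on the continuum model's accuracy; at 1.0 kcal/mol the margin is over half of the median's 1.4 kcal/mol: the rule says which way the barrier shifts rather than how far. Taking this step as the case, 27.6 kcal/mol plus 1.4 kcal/mol is 29.0 kcal/mol; the barrier computed in the conductor-like model of acetonitrile is 29.7 kcal/mol, and that leaves 0.7 kcal/mol, inside the margin; with nothing added the gap would be 2.1 kcal/mol.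

How often such an estimate holds was counted on some computed cases of the class; for further cases it may hold less often.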